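Exam question: what does the step `[N-:5]=[N+:8]=[O:3].COc1ccc(C[C:1]#[CH:2])cc1>>COc1ccc(C[c:1]2[o:3][n:8][n:5][cH:2]2)cc1` build from its two molecules, atom by atom?

C1 and C2 are the two carbons of the triple bond in `[CH:2]#[C:1]Cc1ccc(OC)cc1`. C2 is the end of the alkyne and carries one hydrogen; C1 carries a methylene group, and that methylene group links it to a benzene ring with a methoxy group para to the link. O3 and N5 are the two end atoms of the chain `[N-:5]=[N+:8]=[O:3]`, with N8 in the middle; N5 bears the formal negative charge, N8 bears the formal positive charge, and O3 bears none.

The step drawn here, read from left to right, is a 1,3-dipolar cycloaddition of nitrous oxide to an alkyne.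

The product `COc1ccc(C[c:1]2[cH:2][n:5][n:8][o:3]2)cc1` is a single molecule with a new ring of five atoms: two carbons, two nitrogens and one oxygen. Two bonds form, O3-C1 and N5-C2: the oxygen end of the chain joins the carbon with the methylene group, and the nitrogen end joins the carbon with the hydrogen. The ring runs C1, O3, N8, N5, C2. Gone from the left side are the triple bond between C1 and C2 and the double bond between O3 and N8; on the right, both pairs are joined by ring bonds. The formal charges on N5 and N8 are gone as well.

The two levels differ in how the energy is computed, not in the structures: the geometries are those of B3LYP-D3(BJ)/def2-SVP; electronic energies in the gas phase are used throughout; a reaction energy is the difference between the separate, relaxed molecules of the two sides.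

For this step the calculation gives a reaction energy of -43.3 kcal/mol at B3LYP/def2-SVP and of -47.4 kcal/mol at B3LYP-D3(BJ)/def2-SVP; the shift is -4.1 kcal/mol.

Over 56 counted steps of this class, the median shift is -5.3 kcal/mol, with eight of ten between -6.6 kcal/mol and -4.1 kcal/mol; this step, one of those counted, lies at the upper end of that span.

For a further step in this class, the class's rule gives that step's reaction energy at B3LYP-D3(BJ)/def2-SVP as the one at B3LYP/def2-SVP less 5.3 kcal/mol; 1.3 kcal/mol is the margin, that span's farthest reach from its median; such a margin covers the move from one level to the other and says nothing of the error left at the second.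

For this step the rule yields -43.3 kcal/mol less 5.3 kcal/mol, that is -48.6 kcal/mol; the value computed at B3LYP-D3(BJ)/def2-SVP is -47.4 kcal/mol; the difference, 1.2 kcal/mol, is inside the margin.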